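`CC(=O)N(C)c1ccc[n:5][c:8]1[N:3]=[N+:9]=[N-:2]`

The one new bond to make is N5-N2, from the ring nitrogen N5 to the terminal nitrogen of the azide group, N2, and the change as drawn is `CC(=O)N(C)c1ccc[n:5][c:8]1[N:3]=[N+:9]=[N-:2]>>CC(=O)N(C)c1ccc[n:5]2[c:8]1[n:3][n:9][n:2]2`. The step drawn here, read from left to right, is an azide-tetrazole ring closure. No bond has to break outright.

Here is how I read the drawing. On the left, N3 is attached to C8, and the azide chain runs on through N9 to N2. N9 carries the formal positive charge and N2 the formal negative charge. N5 is the ring atom right next to C8, so joining N5 to N2 closes a ring made of N5, C8, N3, N9 and N2. The product has a new five-membered ring, four nitrogens and one carbon, fused to the original six-membered ring. On the right, the formal charges are gone. The amide group on the ring carbon next to C8 is drawn the same on both sides.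

Bond orders are Wiberg bond orders in the IAO basis. Two further bonds take part through their bond order: C8-N3 gains double-bond character, and N9-N2 goes down in bond order.

Anyone who wants to use this azide has several plain questions. Does the path stop anywhere on the way across? Where does the transition state lie? How high is the barrier to closing the ring? And which lies lower, the azide or the ring-closed form?

Energies are needed from here on. The level is B3LYP-D3(BJ)/def2-SVP in the gas phase and the energies are given in electronic energy, unless something else is named; a barrier is counted from the minimum at the reactant end of the path.

Take the course of the path to begin with. The path runs in one stage. As for the position of the saddle point, the transition state lies at 46% of the stretch of the path in which the bonds change. Judged by how far the bond changes have come, the transition state is early.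

Now the height of that saddle point. The climb comes out as a barrier in electronic energy above the minimum at the reactant end of the path at B3LYP-D3(BJ)/def2-SVP in the gas phase that comes to 19.0 kcal/mol. Beside it stands a barrier in electronic energy above the minimum at the reactant end of the path at ωB97M-V/def2-TZVP//B3LYP-D3(BJ)/def2-SVP in the gas phase that comes to 19.1 kcal/mol.

Walking along the path, the thing to look at in the molecule is the gap between N5 and N2, the one bond that has to be made new. In the middle of the stretch, the structure looks like this: 50% into the stretch of the path in which the bonds change, the electronic energy at B3LYP-D3(BJ)/def2-SVP in the gas phase stands at 18.9 kcal/mol above the minimum at the reactant end of the path; N5-N2 is 1.97 Å long (bond order 0.47). And at what place on the stretch does N5-N2 reach the midpoint of its change? N5-N2 is half changed at 60% of the stretch of the path in which the bonds change.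

The next place to look is the same N5-N2 distance and its bond order, near the close of the stretch. 97% into the stretch of the path in which the bonds change, the electronic energy at B3LYP-D3(BJ)/def2-SVP in the gas phase stands at 3.5 kcal/mol above the minimum at the reactant end of the path; N5-N2 is 1.45 Å long (bond order 1.08). At 97% of that stretch the path is not yet at its end: the energy there lies 4.6 kcal/mol above the minimum at the product end of the path. For the step as drawn, the calculation finds a reaction energy of -1.1 kcal/mol in electronic energy between the minima at the two ends of the path at B3LYP-D3(BJ)/def2-SVP in the gas phase.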